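`C[C@@]1(S(C)(=O)=O)C[C@@H:3]2[N:1]=[N:2][C@H:5]1[CH:8]=[N:6]2>>C[C@@]1(S(C)(=O)=O)C[CH:3]=[N:6][CH:8]=[CH:5]1.[N:2]#[N:1]`

`CC1(C)C[C@H:3]2[N:1]=[N:2][C@@H:5]1[CH:8]=[N:6]2>>CC1(C)C[CH:3]=[N:6][CH:8]=[CH:5]1.[N:2]#[N:1]`

Read from left to right, both reactions drawn here are of one class: each is a retro-Diels-Alder loss of dinitrogen from the bridged adduct of an azine and an alkene or allene.

A single change separates the two reactants: the methylsulfonyl member carries a methylsulfonyl group, bound through sulfur, on the ring carbon where the methyl member carries a second methyl group. That carbon bears no label, holds one methyl group in both members and is bonded directly to C5. The changed group therefore stands next to a reacting atom and on none itself. Each reactant is a bicyclic molecule whose bridgehead carbons, C3 and C5, are joined by three two-atom bridges: N1 and N2 linked by a double bond, N6 and C8 linked by a double bond, and a saturated bridge made of a methylene group on C3 and the substituted carbon on C5. In both reactions two bonds break, C5-N2 and N1-C3, and no bond forms between atoms that were unbonded. In the framework, C5-C8 rises to a double bond, C3-N6 rises to a double bond, and N6-C8 drops to a single bond. N2-N1 rises to the triple bond of dinitrogen. The products of each reaction are dinitrogen and a six-membered ring holding one nitrogen atom, in which the substituted carbon keeps both its substituents and the methylene group stays saturated.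

The zero of both barriers is the reactant at its lowest located minimum; every barrier below is computed at B3LYP-D3(BJ)/def2-SVP in the gas phase; no lower barrier is named where the two lie within 1.0 kcal/mol; one set of geometries, from B3LYP-D3(BJ)/def2-SVP, serves both kinds of energy, and the harmonic frequencies come from there too; the free energies are for 298.15 K, each molecule taken as an ideal gas at 1 atm. In electronic energy one finds a barrier of 10.2 kcal/mol for the methylsulfonyl member and of 8.2 kcal/mol for the methyl member, a gap of 2.0 kcal/mol with the methyl member as the lower. For the methylsulfonyl member the barrier in free energy is 8.0 kcal/mol, for the methyl member it is 6.0 kcal/mol: the methyl member has the lower barrier, by 2.0 kcal/mol. From electronic energy to free energy the methylsulfonyl member's barrier moves by -2.2 kcal/mol and the methyl member's by -2.2 kcal/mol; the gap, the methyl member's barrier less the methylsulfonyl member's, stays at -2.0 kcal/mol: unchanged to the tenth. Across 416 counted pairs of 385 reactions in this class, the median size of a barrier's move is 2.2 kcal/mol, that of a gap's move 0.1 kcal/mol; 0.3 kcal/mol or less is the move of eight gaps in ten; where the gap is called in electronic energy, in 71 pairs, the order holds in free energy in 44, turns in none and is too close to call in 27; this pair is one of those counted. As for a further pair of this class, the gap in free energy is estimated as the gap in electronic energy, plus or minus 0.3 kcal/mol in eight cases of ten; against a gap's 0.1 kcal/mol, a barrier's own median move is 2.2 kcal/mol: twice as much or more; the 0.3 kcal/mol comes from the spread of the gaps' moves and says nothing of the error of the harmonic treatment. Worked on this pair: a move of 0.0 kcal/mol, within the allowance of 0.3 kcal/mol; the order of the two holds, with the methyl member the lower in electronic energy as in free energy.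

How often such an estimate holds was counted on some computed cases of the class; for further cases it may hold less often.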